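`N#C[C:2]1=[C:3](Br)[O:8][C:9](=[O:10])[C:4]1=[O:1]`

C9 and C4 are both carbonyl carbons: C9 bears O10 and C4 bears O1. C9 is bonded to O8, and O8 is bonded to C3, which bears the bromine. C3 is doubly bonded to C2, which bears the cyano group, and C2 closes the ring to C4. The ring has five atoms. The step as drawn is `N#C[C:2]1=[C:3](Br)[O:8][C:9](=[O:10])[C:4]1=[O:1]>>N#C[C:2]([C:3](Br)=[O:8])=[C:4]=[O:1].[C-:9]#[O+:10]`. As drawn, from left to right, this step is a loss of carbon monoxide from a furan-2,3-dione to an alpha-oxoketene. Two bonds break, O8-C9 and C9-C4, and C9 leaves with O10 as carbon monoxide. In the open chain that stays behind, C4 is the ketene carbon and C3 keeps the bromine and O8.

Which of the two bonds at C9 should go first? The forecaster reasoned that C9-C4 joined two carbonyl carbons and was weak. It expected O8 to help at C9 and the developing ketene to help at C4. The forecaster judged O8-C9 to be strong, with partial double-bond character. It reasoned that this bond would give way only once C9 had swung out. C9-C4 was expected to lengthen first, and O8-C9 was expected to follow. The forecaster pictured a path in two stages, with a distinct second phase after the single saddle point. In the forecaster's view the transition state should sit midway. The forecaster reasoned that breaking two bonds with little new bonding until late would decide the height of the barrier.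

Now the path itself. Unless something else is named, an energy here is an electronic energy at B3LYP-D3(BJ)/def2-SVP in the gas phase and a barrier is counted from the minimum at the reactant end of the path. By bond order is meant the Wiberg bond order in the IAO basis, by charge the IAO charge.

At C9, 2% into the stretch of the path in which the bonds change, the electronic energy at B3LYP-D3(BJ)/def2-SVP in the gas phase stands at 4.1 kcal/mol above the minimum at the reactant end of the path; O8-C9 is 1.53 Å long (bond order 0.78), C9-C4 is 1.56 Å long (0.87). For the same bonds at C9, 49% into that stretch the energy stands at 18.8 kcal/mol; O8-C9 is 2.17 Å long (bond order 0.17), C9-C4 is 1.96 Å long (0.45).

At 49% of that stretch the path is not yet at its end: the energy there lies 9.9 kcal/mol above the minimum at the product end of the path. The step has a reaction energy of 8.9 kcal/mol at B3LYP-D3(BJ)/def2-SVP in the gas phase, in electronic energy, between the minima at the two ends of the path.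

Where does the transition state lie? The transition state comes at 52% of the stretch of the path in which the bonds change.

And how far along are the bonds there? The blind forecast that the transition state would be central does not hold: early or late is judged here by the bond orders: on average the two breaking bonds have come 68% of their way at the transition state (early under 40%, late over 60%), which makes it late; the place on the way, in per cent of the stretch, is a second measure. At the transition state, C9-C4 is less advanced than O8-C9.

Do the bonds change together or one after the other? The blind forecast that C9-C4 would change before O8-C9 along the path does not hold: along the path O8-C9 changes before C9-C4. O8-C9 is half changed at 19% of the stretch of the path in which the bonds change, and C9-C4 is half changed at 50% of that stretch.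

Now the shape of the path. The blind forecast that the path would run in two stages does not hold: along the path the bonds change in one stage.

How high is the barrier? The calculation gives a barrier of 18.6 kcal/mol at ωB97M-V/def2-TZVP//B3LYP-D3(BJ)/def2-SVP in the gas phase, in electronic energy, above the minimum at the reactant end of the path, and beside it a barrier of 18.9 kcal/mol at B3LYP-D3(BJ)/def2-SVP in the gas phase, in electronic energy, above the minimum at the reactant end of the path. The blind forecast of 32.0 kcal/mol for the barrier in electronic energy above the minimum at the reactant end of the path at B3LYP-D3(BJ)/def2-SVP in the gas phase was 13.1 kcal/mol too high.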